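Let us walk this one from the start, with the two partners side by side and every bond still as drawn. One partner is `C/[N+:7]([CH2-:4])=[CH:3]\[C:5](C)=O`. Look at it: N7 carries a formal positive charge and a methyl group, C4 is a methylene end with a formal negative charge, and C3 bears one hydrogen and the acetyl carbon C5. The other partner is `C[C:2]#[CH:8]`, a triple bond between C2, which holds a methyl group, and C8, which holds a hydrogen. The product is `C[N:7]1[CH2:4][CH:8]=[C:2](C)[C@H:3]1[C:5](C)=O`, a five-membered ring.

What has to happen? Read the ring atom by atom. C3 is now joined to C2, so C3-C2 forms. C4 is now joined to C8, so C4-C8 forms. Between the alkyne carbons a double bond is drawn, so C2-C8 drops to a double bond. The ring nitrogen is drawn with three single bonds and carries a formal charge of zero.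

That leaves you with three questions. Where on the path does the transition state lie? How high is it? And do the bond changes run in one go, or is there a pause on the way? I give no answer yet; you will get each one as we travel.

Two conventions come in ahead of the numbers. For the energies, the level is B3LYP-D3(BJ)/def2-SVP in the gas phase and the energies are given in electronic energy, unless something else is named; a barrier is counted from the complex of the two partners. For the bonding, bond orders are Wiberg bond orders in the IAO basis and charges are IAO charges.

Now step onto the path near its reactant end and look at the two gaps that must close, the one between C3 and C2 and the one between C4 and C8. There, 3% into the stretch of the path in which the bonds change, the electronic energy at B3LYP-D3(BJ)/def2-SVP in the gas phase stands at 5.0 kcal/mol above the complex of the two partners; C3-C2 is 2.84 Å long (bond order 0.05), C4-C8 is 2.65 Å long (0.07).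

Where is the top? In the calculation, the transition state comes at 30% of the stretch of the path in which the bonds change. What do the two gaps look like at that place? You find that 30% into the stretch of the path in which the bonds change, the electronic energy at B3LYP-D3(BJ)/def2-SVP in the gas phase stands at 9.8 kcal/mol above the complex of the two partners; C3-C2 is 2.58 Å long (bond order 0.19), C4-C8 is 2.23 Å long (0.31). And how is that position to be judged? Here, judged by how far the bond changes have come, the transition state is early.

How high, then? The path's own summit amounts to a 9.8 kcal/mol barrier in electronic energy above the complex of the two partners at B3LYP-D3(BJ)/def2-SVP in the gas phase. A second energy on the same geometry yields an 11.6 kcal/mol barrier in electronic energy above the complex of the two partners at ωB97M-V/def2-TZVP//B3LYP-D3(BJ)/def2-SVP in the gas phase.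

Next, the shape of the whole passage. Is there a pause? As computed, along the path the bonds change in one stage. For each new bond you can also ask where its own midpoint lies: C3-C2 is half changed at 57% of the stretch of the path in which the bonds change, and C4-C8 is half changed at 42% of that stretch.

Finally, go on to the product end and look once again at the same two carbon-carbon contacts, now edges of the ring. At this place, 98% into the stretch of the path in which the bonds change, the electronic energy at B3LYP-D3(BJ)/def2-SVP in the gas phase stands at 46.0 kcal/mol below the complex of the two partners; C3-C2 is 1.67 Å long (bond order 0.89), C4-C8 is 1.54 Å long (0.99).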